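`C[C@@]1(S(C)(=O)=O)C[C@@H:3]2[N:4]=[N:2][C@H:1]1[CH:5]=[N:9]2`

The drawing places a hydrogen on each of the reacting carbons C1 and C3, a carbon bearing a methyl group and a methylsulfonyl group next to C1, and a methylene group next to C3: `C[C@@]1(S(C)(=O)=O)C[C@@H:3]2[N:4]=[N:2][C@H:1]1[CH:5]=[N:9]2>>C[C@@]1(S(C)(=O)=O)C[CH:3]=[N:9][CH:5]=[CH:1]1.[N:2]#[N:4]`. The step drawn here, read from left to right, is a retro-Diels-Alder loss of dinitrogen from the bicyclic adduct of an azine and an alkene. The reactant `C[C@@]1(S(C)(=O)=O)C[C@H:3]2[N:9]=[CH:5][C@@H:1]1[N:2]=[N:4]2` is that bicyclic adduct, with C1 and C3 as its bridgeheads. Three bridges of two atoms each join them: N2 and N4 with their nitrogen-nitrogen double bond, C5 and N9 with their carbon-nitrogen double bond, and the methylene group with the substituted carbon. N2 is bonded to C1 and N4 to C3, while C5 stands on C1 and N9 on C3. The two products are dinitrogen, `[N:2]#[N:4]`, and the molecule `C[C@]1(S(C)(=O)=O)[CH:1]=[CH:5][N:9]=[CH:3]C1`. That molecule is a six-membered ring with one nitrogen atom and two double bonds. Two bonds break, C1-N2 and N4-C3, and no new pair of atoms becomes bonded on the product side. N2-N4 rises to a triple bond, and N2 and N4 leave as the separate dinitrogen molecule. In the remaining ring, C1-C5 rises to a double bond, C3-N9 rises to a double bond, and N9-C5 drops to a single bond. The two levels differ in how the energy is computed, not in the structures: the geometries are those of B3LYP-D3(BJ)/def2-SVP; all energies are electronic energies in the gas phase; by reaction energy is meant the difference between the separate, relaxed molecules of the two sides. From B3LYP-D3(BJ)/def2-SVP to ωB97M-V/def2-TZVP this step's reaction energy goes from -34.3 kcal/mol to -36.7 kcal/mol; the shift is -2.4 kcal/mol. Over 538 counted steps of this class, the median shift is -3.1 kcal/mol and eight of ten fall between -3.6 kcal/mol and -2.4 kcal/mol; among those counted, this step lies at the upper end of that span. As to a further step of the class, its reaction energy at B3LYP-D3(BJ)/def2-SVP less 3.1 kcal/mol stands for the one at ωB97M-V/def2-TZVP, allowing 0.7 kcal/mol, as far as that span reaches from the median; it is the shift's spread that the margin measures: how near either level comes to the true value is another matter. For this step the rule yields -34.3 kcal/mol less 3.1 kcal/mol, that is -37.4 kcal/mol, against -36.7 kcal/mol at ωB97M-V/def2-TZVP, a gap of 0.7 kcal/mol, inside the margin.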